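The azide `COC(=O)[N:6]=[N+:1]=[N-:8]` carries an ester group on N6. The alkene `COC[CH:5]=[C:7](C)C` carries two methyl groups on C7 and a methoxymethyl group on C5. Put together, they give `COC(=O)[N:6]=[N+:1]=[N-:8].COC[CH:5]=[C:7](C)C>>COC[C@@H:5]1[N:8]=[N:1][N:6](C(=O)OC)[C:7]1(C)C`. Two bonds form, N6-C7 and N8-C5, and a five-membered ring closes, while C7-C5 and N1-N6 each drop to a single bond. The second member keeps the same azide and the two methyl groups on C7 but has a cyclopropyl group on C5, in the alkene `C[C:7](C)=[CH:5]C1CC1`. The one change stands directly on C5, an atom that gains a bond.

From the structures one would expect the ester to make the azide the electron-poor partner, and the barrier should depend mainly on how electron-rich the alkene is. With the two methyl groups common to both members, the comparison should rest on the group on C5. The forecaster reasoned that the bent ring bonds of the cyclopropyl group would conjugate with the double bond and make the alkene more nucleophilic. The forecaster argued that the ether oxygen of the methoxymethyl group could act only by induction, and it thought that this pull would mildly deactivate the alkene. The forecaster concluded that the cyclopropyl member would have the lower barrier, and it guessed at the size of the gap too.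

The level is ωB97M-V/def2-TZVP//B3LYP-D3(BJ)/def2-SVP in the gas phase, the energies are given in electronic energy and a barrier is counted from the separated molecules, unless something else is named. On the direction: the blind forecast that the cyclopropyl member would have the lower barrier does not hold: the barrier in electronic energy above the separated molecules at ωB97M-V/def2-TZVP//B3LYP-D3(BJ)/def2-SVP in the gas phase for the cyclopropyl member, 20.2 kcal/mol, is higher than that for the methoxymethyl member, 19.1 kcal/mol. The blind forecast of 1.5 kcal/mol for the gap by which the cyclopropyl member would lie below the other, both barriers taken in electronic energy above the separated molecules at ωB97M-V/def2-TZVP//B3LYP-D3(BJ)/def2-SVP in the gas phase, came out 2.6 kcal/mol too large. Going from the methoxymethyl group to the cyclopropyl group on C5, the barrier in electronic energy above the separated molecules at ωB97M-V/def2-TZVP//B3LYP-D3(BJ)/def2-SVP in the gas phase of the cyclopropyl member lies 1.1 kcal/mol above that of the methoxymethyl member.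

Now the transition states. The group sits on C5. The bond to ask about next is N8-C5, with N6-C7 at the other end of the old double bond. N6-C7 at the transition state of the methoxymethyl member, 2.26 Å, is longer than N8-C5, 2.16 Å, and N8-C5 at the transition state of the cyclopropyl member, 2.16 Å, is shorter than N6-C7, 2.24 Å. The bond orders are of Wiberg's kind, in the IAO basis, at B3LYP-D3(BJ)/def2-SVP. The two members are about the same in the N6-C7 distance, the N8-C5 distance, the mean share of their change in bond order that the two forming bonds have made and the synchronicity, all at the transition state. The transition state is early in both members.

Where the step ends, the reaction energy in electronic energy between the separate, relaxed molecules of the two sides at ωB97M-V/def2-TZVP//B3LYP-D3(BJ)/def2-SVP in the gas phase for the methoxymethyl member, -33.4 kcal/mol, and that for the cyclopropyl member, -33.1 kcal/mol, are about the same. One further pair of barriers closes the account: the barrier in electronic energy above the separated molecules at B3LYP-D3(BJ)/def2-SVP in the gas phase for the cyclopropyl member, 12.7 kcal/mol, is higher than that for the methoxymethyl member, 11.2 kcal/mol.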